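Two molecules stand at the start of both paths: `C[N+:7](=[CH2:5])[N-:1]C(=O)c1ccccc1`, with a methylene end C5 double-bonded to the positively charged N7 and a negatively charged N1 that carries the benzoyl group, and `FC(F)[C:2]#[CH:8]`, an alkyne whose C2 bears the difluoromethyl group while C8 carries a hydrogen. The one molecule offers C5 and N1 as its ends, the other offers C2 and C8, and two pairings are open. On the substituted carbon at nitrogen path the reaction runs as `C[N+:7](=[CH2:5])[N-:1]C(=O)c1ccccc1.FC(F)[C:2]#[CH:8]>>C[N:7]1[CH2:5][CH:8]=[C:2](C(F)F)[N:1]1C(=O)c1ccccc1`: C5-C8 forms and N1-C2 forms, and the carbon with the difluoromethyl group ends up bonded to N1. On the substituted carbon at carbon path it runs as `C[N+:7](=[CH2:5])[N-:1]C(=O)c1ccccc1.FC(F)[C:2]#[CH:8]>>C[N:7]1[CH2:5][C:2](C(F)F)=[CH:8][N:1]1C(=O)c1ccccc1`: C5-C2 forms and N1-C8 forms, and that same carbon ends up bonded to C5.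

Two bonds form on each path, and each product is a five-membered ring holding two adjacent nitrogens. The methyl group on N7 and the benzoyl group on N1 stay where they are in both products. Part of the change is also shared: C5-N7 drops to a single bond on each path, and the triple bond of the alkyne is drawn as a double bond in each ring. The atoms are the same, and the pairing is what differs. Which carbon of the alkyne meets C5, and which meets N1? How far have the new bonds come at each transition state? How high is each barrier, and what distinguishes the two transition states?

By bond order is meant the Wiberg bond order in the IAO basis, by charge the IAO charge, at B3LYP-D3(BJ)/def2-SVP. Along the pairing of C5 with C8, the optimised structure has 2.18 Å for C5-C8 and 2.38 Å for N1-C2 at the transition state of the substituted carbon at nitrogen path. Along the pairing of C5 with C2, the optimised structure has 2.23 Å for C5-C2 and 2.33 Å for N1-C8 at the transition state of the substituted carbon at carbon path. How far along the reaction do these structures stand? The transition state is early in both paths.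

The height of the two barriers is the next question. Energies are given in electronic energy at ωB97M-V/def2-TZVP//B3LYP-D3(BJ)/def2-SVP in the gas phase and a barrier is counted from the separated molecules, unless something else is named. In the calculation, going from the substituted carbon at nitrogen path to the substituted carbon at carbon path lowers the barrier in electronic energy above the separated molecules at ωB97M-V/def2-TZVP//B3LYP-D3(BJ)/def2-SVP in the gas phase by 3.8 kcal/mol, from 9.9 kcal/mol to 6.1 kcal/mol. With that gap in hand, the substituted carbon at carbon path is favoured over the substituted carbon at nitrogen path, of the paths computed.

What differs between the two transition states? Four atoms carry the new bonds, and the charges on them can be set side by side, atom by atom. Begin with N1, which forms a new bond on each path: the charge on N1 at the transition state of the substituted carbon at nitrogen path, -0.33 e, and that at the transition state of the substituted carbon at carbon path, -0.32 e, are about the same. C5 also forms a new bond on each path, and the optimised structures carry a charge of -0.15 e on C5 at the transition state of the substituted carbon at nitrogen path and a charge of -0.17 e on C5 at the transition state of the substituted carbon at carbon path. The alkyne carbons are where the pairing differs. C2 carries a charge of -0.04 e on C2 at the transition state of the substituted carbon at nitrogen path and a charge of -0.13 e on C2 at the transition state of the substituted carbon at carbon path. C8 carries a charge of -0.22 e on C8 at the transition state of the substituted carbon at nitrogen path and a charge of -0.15 e on C8 at the transition state of the substituted carbon at carbon path.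

The two products are isomers, with the difluoromethyl group on the ring carbon bonded to N1 in one and on the ring carbon bonded to C5 in the other. How do their energies compare? The reaction energy in electronic energy between the separate, relaxed molecules of the two sides at ωB97M-V/def2-TZVP//B3LYP-D3(BJ)/def2-SVP in the gas phase on the substituted carbon at nitrogen path, -63.7 kcal/mol, is higher than that on the substituted carbon at carbon path, -65.4 kcal/mol. One further pair of barriers stands beside those given above. The barrier in electronic energy above the separated molecules at B3LYP-D3(BJ)/def2-SVP in the gas phase on the substituted carbon at carbon path, 2.2 kcal/mol, is lower than that on the substituted carbon at nitrogen path, 4.1 kcal/mol.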